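Start with the groups on the reacting atoms, read off the reactant as drawn, `Cc1ccc([C:6]2=[CH:5][CH:1]=[CH:9][C@@H:7]2[SiH3:3])cc1`, and the product as drawn, `Cc1ccc([C:6]2=[CH:7][C@@H:9]([SiH3:3])[CH:1]=[CH:5]2)cc1`. In the reactant, C7 carries the silyl group, whose silicon is Si3, and one hydrogen. C7 is the one saturated carbon of the ring, and its two ring neighbours are C6 and C9. C6 carries the para-tolyl group and no hydrogen. C9, C1 and C5 each carry one hydrogen and nothing else. So the silyl group starts on a carbon with two different neighbours: on one side the carbon with the aryl group, on the other a carbon with only a hydrogen on it, and that second neighbour is where it ends up.

The step drawn here, read from left to right, is a [1,5]-sigmatropic shift of a silyl group around a cyclopentadiene ring.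

Now the account of the bonds. Walk round the five-membered ring of the reactant: C7, C6, C5, C1, C9 and back to C7. The drawn double bonds are C5-C6 and C9-C1; C7-C6 and C1-C5 are drawn single. Si3-C9 forms and Si3-C7 breaks, so the silyl group moves one ring position, from C7 to the neighbouring C9. One bond to silicon forms and one breaks, and silicon keeps its three hydrogens. The double bonds of the ring shift as well. C7-C6 rises to a double bond, and C1-C5 rises to a double bond. C9-C1 drops to a single bond, and C5-C6 drops to a single bond. C7 and C9 stay joined by a single bond on both sides of the arrow, and the ring stays a five-membered ring. No ring atom enters or leaves it.

Then the product as drawn. C9 is now the one saturated carbon of the ring, carrying Si3 and its own hydrogen. Its ring neighbours are C7 and C1, each with one hydrogen; C7 has kept the hydrogen it started with. C6 still carries the para-tolyl group, but it no longer neighbours the carbon with the silyl group: C7 stands between the two. Reactant and product are isomers.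

Counted from the minimum at the reactant end of the path, the energies are electronic, at B3LYP-D3(BJ)/def2-SVP in the gas phase; how far a bond has come is measured by the share made of its change in Wiberg bond order from end to end of the path. The step has a barrier of 14.9 kcal/mol and a reaction energy of +1.8 kcal/mol. The saddle point has Si3-C9 at 2.14 Å (bond order 0.45) and Si3-C7 at 2.15 Å (bond order 0.42). 52%: so far, on the mean, the two forming and breaking bonds have come at the saddle point; over 152 steps of the class, computed alike, the median is 51%, and the middle eight tenths run from 49% to 54%: this step lies inside that span. Up to a reaction energy of +1.4 kcal/mol, their median, these steps make up the half with the lower reaction energies, with saddle points at a median of 50%; the other half at 52%: in this class the bonds have come less far at the saddle points of the steps with the lower reaction energies; this step is of the half with the higher reaction energies. Its class beside two others computed alike, in the order of their median reaction energies; each gives that median and the median of how far the bonds have come at the saddle points: a 1,3-dipolar cycloaddition of an azimine to an alkyne, 158 steps: -51.5 kcal/mol, 30%; a transfer of two hydrogens from an amine borane to a carbonyl group, 97 steps: -15.3 kcal/mol, 38%; this step's class, 152 steps: +1.4 kcal/mol, 51%. A next step of this step's class has 3 points to allow for around the class's median: eight of ten or more of its steps keep within that; less far the lower that next step's reaction energy.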